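Take nothing on trust; begin with what is drawn. At the reactant end of the path no bond has started to change, and the step is written `CC(C)(C)[C:9](=[O:1])[N-:8][N+:7]#[C:3]c1cc(F)cc(F)c1>>CC(C)(C)[c:9]1[o:1][c:3](-c2cc(F)cc(F)c2)[n:7][n:8]1`. As drawn, from left to right, this step is a ring closure of an N-acyl nitrile imine to a 1,3,4-oxadiazole.

On the left stands an open chain. C9 carries the tert-butyl group and holds O1 by a double bond and N8 by a single bond. N8 bears a negative formal charge and N7 a positive one. N7 is tied to C3 by a triple bond, and C3 carries the difluorophenyl ring. On the right, C9, O1, C3, N7 and N8 make up a five-membered ring, with the tert-butyl group still on C9 and the difluorophenyl ring still on C3. The drawing shows no atom leaving and no bond breaking. One bond forms, C3-O1, and that closes the ring.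

A word on the bonds: the bond orders are of Wiberg's kind, in the IAO basis. As drawn, N8-C9 rises to a double bond, C9-O1 drops to a single bond, and C3-N7 goes from triple to double. A drawing of the two ends says nothing about what lies between them, and nothing here is granted until the calculation has spoken. Before any energy is accepted, its terms need pinning down: unless the sentence names something else, read every energy as electronic energy at B3LYP-D3(BJ)/def2-SVP in the gas phase and every barrier as measured from the minimum at the reactant end of the path.

Look at C3 and O1. How wide is the gap between them, and at what energy? Once 1% of the stretch of the path in which the bonds change lies behind, the electronic energy at B3LYP-D3(BJ)/def2-SVP in the gas phase has come to 5.1 kcal/mol above the minimum at the reactant end of the path; C3-O1 measures 2.58 Å (bond order 0.10).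

Where does the transition state lie? 29% of the stretch of the path in which the bonds change lies before the transition state.

How high does it stand? The calculation gives a barrier of 6.2 kcal/mol in electronic energy above the minimum at the reactant end of the path at B3LYP-D3(BJ)/def2-SVP in the gas phase and, beside it, a barrier of 4.6 kcal/mol in electronic energy above the minimum at the reactant end of the path at ωB97M-V/def2-TZVP//B3LYP-D3(BJ)/def2-SVP in the gas phase.

And how far has the bond change come there? Judged by how far the bond change has come at the transition state, 15% (under 40% early, over 60% late), the transition state is early; the per cent of the stretch says where it lies on the way, which is another measure. The path runs in two stages through a single transition state, with no minimum between them.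

Now past the transition state, the atoms to watch are again C3 and O1. What length and bond order does C3-O1 have there? Once 49% of the stretch of the path in which the bonds change lies behind, the electronic energy at B3LYP-D3(BJ)/def2-SVP in the gas phase has come to 5.0 kcal/mol above the minimum at the reactant end of the path; C3-O1 measures 2.11 Å (bond order 0.36). At 49% of that stretch the path is not yet at its end: the energy there lies 38.7 kcal/mol above the minimum at the product end of the path. The step as a whole has a reaction energy of -33.7 kcal/mol in electronic energy between the minima at the two ends of the path at B3LYP-D3(BJ)/def2-SVP in the gas phase. With the geometries unchanged, a better level, ωB97M-V/def2-TZVP, gives this step a reaction energy of -43.9 kcal/mol.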